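The ethyl member: `CC[C:4]1=[CH:9][CH:7]=[CH:2][CH2:1][S:5]1>>CC[C:4](/[CH:9]=[CH:7]\[CH:2]=[CH2:1])=[S:5]`

The methoxycarbonyl member: `COC(=O)[C:4]1=[CH:9][CH:7]=[CH:2][CH2:1][S:5]1>>COC(=O)[C:4](/[CH:9]=[CH:7]\[CH:2]=[CH2:1])=[S:5]`

The two reactions drawn here belong to one class: read from left to right, each is a six-electron ring opening of a 2H-thiopyran, in which the bond from sulfur to the saturated ring carbon breaks, to an open-chain thiocarbonyl compound with a cis middle double bond.

The single change between the two structures stands on C4, which carries an ethyl group in the ethyl member and a methoxycarbonyl group in the methoxycarbonyl member; all other atoms are the same in both. Each reactant is a six-membered ring of one sulfur and five carbons, running from S5 through C1, C2, C7, C9 and C4 back to S5. C1 is the saturated ring carbon, with two hydrogens. The ring has two double bonds, C2-C7 and C9-C4, joined by the single bond C7-C9. In both reactions S5-C1 breaks, and no new bond forms between separate atoms. S5-C4 rises to a double bond, as do C1-C2 and C7-C9. C2-C7 and C9-C4 each drop to a single bond. The varied group is thus attached directly to a reacting atom: C4 is an end of both S5-C4 and C9-C4, and it lies one atom away from the breaking bond. Each product is an open chain from the methylene end at C1 to C4, where the varied group and the doubly bonded S5 both sit.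

Both members' barriers are counted from the reactant at its lowest located minimum; every barrier below is computed at B3LYP-D3(BJ)/def2-SVP in the gas phase; no structure is optimised anew for the other kind of energy: geometries and harmonic frequencies are those of B3LYP-D3(BJ)/def2-SVP; a gap is called only where it is larger than 1.0 kcal/mol; the free energies are for 298.15 K, each molecule taken as an ideal gas at 1 atm.

The barriers in electronic energy are 25.6 kcal/mol for the ethyl member and 28.5 kcal/mol for the methoxycarbonyl member; the gap is 2.9 kcal/mol, and the lower barrier is the ethyl member's.

In free energy one finds a barrier of 24.2 kcal/mol for the ethyl member and of 26.8 kcal/mol for the methoxycarbonyl member, a gap of 2.6 kcal/mol with the ethyl member as the lower.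

Between electronic energy and free energy the two barriers move by -1.4 kcal/mol (the ethyl member) and -1.7 kcal/mol (the methoxycarbonyl member); with its sign, as the methoxycarbonyl member's barrier less the ethyl member's, the gap reads +2.9 kcal/mol and then +2.6 kcal/mol: a move of 0.3 kcal/mol.

For the 263 pairs counted in this class, which 242 reactions make up, the same change of the kind of energy moves a barrier by 1.6 kcal/mol in the median and a pair's gap by 0.2 kcal/mol, sizes without sign; eight of ten gaps move by 0.7 kcal/mol or less; where the gap is called in electronic energy, in 160 pairs, the order holds in free energy in 150, turns in none and is too close to call in 10; the count holds this pair too.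

With a further pair of the class in view, what the gap is in electronic energy serves as the estimate in free energy, and 0.7 kcal/mol is what eight of ten keep within; a barrier by itself moves by 1.6 kcal/mol in the median, at least twice as far as a gap (0.2 kcal/mol); none of these numbers says how accurate the harmonic treatment is.

Here the gap moves by 0.3 kcal/mol and so lies within the 0.7 kcal/mol that eight of ten keep; the pair's order holds: the ethyl member has the lower barrier in electronic energy and in free energy.

How often such an estimate holds was counted on some computed cases of the class; for further cases it may hold less often.

Outside that comparison, on the same geometries, the more reliable ωB97M-V/def2-TZVP gives electronic barriers of 33.0 kcal/mol for the ethyl member and 35.8 kcal/mol for the methoxycarbonyl member.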